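How do I read this step, and how far apart do its two reaction energies lie? Start with the reaction as drawn: `C[C:4]#[N+:1][O-:5].N#CC[N:9]=[CH2:8]>>C[C:4]1=[N:1][O:5][CH2:8][N:9]1CC#N`. The step drawn here, read from left to right, is a 1,3-dipolar cycloaddition of a nitrile oxide to an imine. Look at the groups on the reacting atoms. In the nitrile oxide `C[C:4]#[N+:1][O-:5]`, a methyl group sits on C4, and the formal positive charge on N1 is paired with the formal negative charge on O5. In the imine `[CH2:8]=[N:9]CC#N`, a cyanomethyl group sits on N9, its cyano group one carbon away from that nitrogen, and C8 is a methylene end carrying two hydrogens. The product side holds one molecule, `C[C:4]1=[N:1][O:5][CH2:8][N:9]1CC#N`, with no formal charges. Two bonds are new there: C4-N9 forms between the nitrile oxide carbon and the imine nitrogen, and O5-C8 forms between the oxygen and the methylene carbon. A ring of five atoms closes. The triple bond C4-N1 drops to a double bond, and the double bond N9-C8 drops to a single bond. No drawn bond is lost outright. In this class two molecules become one; for both reaction energies the reactant side's energy is taken off the product side's: a difference between the separate, relaxed molecules of the two sides; the level is B3LYP-D3(BJ)/def2-SVP in the gas phase, for geometries and harmonic frequencies too; each species counts as an ideal gas at 1 atm, 298.15 K. The correction of this step is +17.0 kcal/mol: its reaction energy is -41.2 kcal/mol in electronic energy and -24.2 kcal/mol in free energy. +13.9 kcal/mol is the entropy term by itself: two freely moving molecules have become one, which trades translation and rotation for vibration; the remaining +3.1 kcal/mol of the correction comes from zero-point energy and thermal enthalpy. Over 22,021 computed steps of every class in which two molecules become one (up to 28 non-hydrogen atoms), the median correction is +18.1 kcal/mol, four in five from +16.1 kcal/mol to +19.7 kcal/mol; where no class is known, add 18.1 kcal/mol to the electronic reaction energy and keep a margin of 2.0 kcal/mol. That count is mostly of cycloadditions, though, and a whole class of any kind can lie outside its margin, often at about 15 kcal/mol. In this one class 74 steps are counted: median correction +17.5 kcal/mol, four fifths of them between +16.3 kcal/mol and +18.8 kcal/mol; this step's own correction lies inside that range. On a further step of the class the estimate of the reaction energy in free energy is its electronic reaction energy plus 17.5 kcal/mol, give or take 1.3 kcal/mol, that range's farthest reach from its median; such a margin covers the correction alone and says nothing of how accurate either reaction energy is. On this step the coarser rule gives -23.1 kcal/mol against -24.2 kcal/mol computed: 1.1 kcal/mol apart, inside the coarser rule's margin of 2.0 kcal/mol. The class's rule yields -41.2 kcal/mol plus 17.5 kcal/mol, that is -23.7 kcal/mol, and leaves 0.5 kcal/mol to the computed -24.2 kcal/mol: inside the class's margin of 1.3 kcal/mol; of the two the class's rule lands nearer.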